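What could the forecaster see, and what was hidden? It had the drawn reactant `C/[CH:6]=[CH:3]/[CH2:5][O:7]/[CH:2]=[CH:8]/C(=O)C(F)(F)F` and the drawn product `C[C@@H:6]([CH:3]=[CH2:5])[C@@H:8](C(=O)C(F)(F)F)[CH:2]=[O:7]`, the list of bonds that change, and the method to be used. It had none of the computed energies, lengths or bond orders.

What do the drawings alone say? An oxygen atom, O7, links an allyl part, made of C5, C3 and C6, to a vinyl part, made of C2 and C8. C6 carries a methyl group and C8 carries the trifluoroacetyl group. On the way to the product O7-C5 breaks and C8-C6 forms. C2-O7 rises to a double bond, and so does C5-C3, while C8-C2 drops to a single bond, as does C3-C6. The reacting atoms form a ring of six atoms at the transition state, in a chair shape.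

How did the reasoning toward the barrier go? The forecaster pictured the oxygen-bearing part as enolate-like at the transition state and the allyl part as cation-like. It reasoned that the trifluoroacetyl group on C8 would stabilise just this distribution of charge. The methyl group on C6 was thought to help the allyl part as a weak donor. The barrier should then lie below that of the parent ether without substituents.

What of the two lengths? The forecaster expected the carbon-oxygen bond to be stretched before the new carbon-carbon bond had made much progress. The forming bond should therefore still be long at the saddle point.

Where on the path should the saddle point sit? The forecaster assumed that the new carbonyl group would make the step strongly exothermic. It reasoned that this, with the long forming bond, would push the transition state toward the reactant side.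

Now to the geometry of the calculation, beginning with the breaking bond. The optimised path starts with an O7-C5 distance of 1.44 Å at the reactant end of the path, and the saddle point has an O7-C5 distance of 2.05 Å at the transition state. The forecast of 2.02 Å for O7-C5 came out 0.03 Å too short, which counts as a hit.

The forming bond comes next. The saddle point shows a C8-C6 distance of 2.45 Å, and the path ends with a C8-C6 distance of 1.56 Å at the product end of the path. On this distance, the blind forecast of 2.30 Å for C8-C6 at the transition state came out 0.15 Å too short, which counts as a hit.

How high is the saddle point? A convention is needed for the energies: the level is ωB97X-D/def2-SVP//B3LYP-D3(BJ)/def2-SVP in the gas phase and the energies are given in electronic energy, unless something else is named; a barrier is counted from the reactant at its lowest located minimum. The climb comes out as a barrier of 34.4 kcal/mol in electronic energy above the reactant at its lowest located minimum at ωB97X-D/def2-SVP//B3LYP-D3(BJ)/def2-SVP in the gas phase. As to its height, the blind forecast of 22.0 kcal/mol for the barrier in electronic energy above the reactant at its lowest located minimum at ωB97X-D/def2-SVP//B3LYP-D3(BJ)/def2-SVP in the gas phase came out 12.4 kcal/mol too low.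

How far have the bonds come at that point? For what follows, the charges are IAO charges and the bond orders are of Wiberg's kind, in the IAO basis, at B3LYP-D3(BJ)/def2-SVP. In these terms O7-C5 has made 65% of its change in bond order at the transition state, and C8-C6 has made 26% of its change in bond order. Over the pair, the two forming and breaking bonds have made 45% of their change in bond order on average. The position on the path: the blind forecast that the transition state would be early does not hold: the transition state is central.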